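Which bonds have to be made, which have to lose their double-bond order in `C[CH:2]=[C:8]=O.COC(C[CH:5]=[O:1])OC>>COC(C[C@@H:5]1[C@@H:2](C)[C:8](=O)[O:1]1)OC`, and what does each labelled atom carry into the step and out of it?

As drawn, from left to right, this step is a [2+2] cycloaddition of a ketene with a carbonyl compound to a beta-lactone.

The bonds to make are C2-C5 and C8-O1. C2-C8 drops to a single bond, and C5-O1 drops to a single bond. Two bonds form, and the drawn structures show no bond that breaks.

The ketene `C[CH:2]=[C:8]=O` has C2 doubly bonded to C8, and C8 doubly bonded to an oxygen that carries no label. That oxygen stays on C8 through the step. C2 bears a methyl group and a hydrogen. The molecule is methylketene.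

The carbonyl partner `COC(C[CH:5]=[O:1])OC` is an aldehyde: C5 is doubly bonded to O1 and bears a hydrogen and a methylene group. The methylene group is joined to a carbon that bears two methoxy groups and a hydrogen, a dimethyl acetal. That acetal carbon and its methoxy groups take part in none of the four bond changes. Neither reactant has a stereocentre, and no atom in either molecule carries a formal charge.

The product `COC(C[C@H:5]1[O:1][C:8](=O)[C@@H:2]1C)OC` contains a four-membered ring of C2, C8, O1 and C5. C8 is now the carbonyl carbon of the ring, C2 keeps its methyl group and hydrogen, and C5 keeps its hydrogen and the side chain that ends in the acetal. C2 and C5 are new stereocentres, each drawn with a defined configuration.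

The geometries come from B3LYP-D3(BJ)/def2-SVP; the barriers, electronic energies in the gas phase, count from the separated molecules.

This step's barrier reads 24.3 kcal/mol at M06-2X/def2-TZVP and 23.2 kcal/mol at ωB97M-V/def2-TZVP, a move by -1.1 kcal/mol.

Over 357 steps of the class, computed alike, that change has a median of -0.9 kcal/mol; its middle eight tenths run from -1.3 kcal/mol to 0.0 kcal/mol: this step lies inside that span.

The barrier at M06-2X/def2-TZVP with the class's median added came within 0.9 kcal/mol of the barrier at ωB97M-V/def2-TZVP in eight of ten or more of these steps: allow for as much on a next step of the class.

For this step too the sum came within the allowance: 23.4 kcal/mol, 0.2 kcal/mol from its barrier at ωB97M-V/def2-TZVP.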